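`CC(C)(C)[S@@:1](=[O:3])[S:4][CH2:6]c1c(F)c(F)c(F)c(F)c1F>>CC(C)(C)[S:1][OH:3].Fc1c(F)c(F)c([CH:6]=[S:4])c(F)c1F`

`CC(C)(C)[S@:1](=[O:3])[S:4][CH2:6]c1cc(F)cc(F)c1>>CC(C)(C)[S:1][OH:3].Fc1cc(F)cc([CH:6]=[S:4])c1`

One class holds both reactions shown: taken from left to right as drawn, either one is a syn elimination of a thiosulfinate over five centres, giving a thiocarbonyl compound and a sulfenic acid.

The single change between the two structures is the aryl group on C6: a pentafluorophenyl ring in the pentafluorophenyl member, a 3,5-difluorophenyl ring in the 3,5-difluorophenyl member. On the left-hand side of each reaction stands one molecule, a thiosulfinate: S1 bears a tert-butyl group, is double-bonded to O3 and is joined to S4, and S4 is joined to the methylene carbon C6, which carries H6 and the aryl group. On the right-hand side stand two molecules. In the sulfenic acid, the same in both members, S1 bears the tert-butyl group and is joined to O3, which carries the former H6. In the thiocarbonyl compound, C6 carries the aryl group and one hydrogen and is double-bonded to S4. The bond changes are common to both members: H6-O3 forms, H6-C6 breaks and S4-S1 breaks. C6-S4 rises to a double bond, and S1-O3 drops to a single bond. The aryl group sits on C6 on both sides, and its ring carbon bound to C6 stands next to an atom whose bonds change. The fluorine atoms stand further off, on the ring. The two rings differ at three positions: the two ring carbons adjacent to the one bound to C6, and the ring carbon opposite it, carry fluorine in the pentafluorophenyl member and hydrogen in the 3,5-difluorophenyl member.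

Reaction energies are ranked with their signs, the more negative being the lower, and not ranked at 1.0 kcal/mol or less apart; what is compared throughout is the reaction energy at B3LYP-D3(BJ)/def2-SVP in the gas phase; the four numbers rest on the structures optimised at B3LYP-D3(BJ)/def2-SVP, on which the harmonic frequencies are computed at the same level; for both members the reaction energy is taken between the separate, relaxed molecules of the two sides, right-hand side less left-hand side; the conditions behind a free energy are an ideal gas at 1 atm for each molecule, and 298.15 K; both reactions split one molecule into two; the entropy gained with the new free motion enters only the free energy, with a minus sign. In electronic energy, 18.8 kcal/mol is computed as the reaction energy of the pentafluorophenyl member, 15.4 kcal/mol as that of the 3,5-difluorophenyl member: a difference of 3.4 kcal/mol, and the 3,5-difluorophenyl member lies lower. The reaction energies in free energy are 5.2 kcal/mol (the pentafluorophenyl member) and 1.3 kcal/mol (the 3,5-difluorophenyl member); the 3,5-difluorophenyl member's reaction energy is the lower of the two, by 3.9 kcal/mol. On paper, the 3,5-difluorophenyl member's reaction forwards and the pentafluorophenyl member's backwards add up to an exchange, whose energy is the 3,5-difluorophenyl member's reaction energy less the pentafluorophenyl member's. The pentafluorophenyl member's reaction energy shifts by -13.6 kcal/mol between electronic energy and free energy; the 3,5-difluorophenyl member's shifts by -14.1 kcal/mol; the difference was -3.4 kcal/mol and becomes -3.9 kcal/mol: a change of 0.5 kcal/mol. In this class, where 82 pairs of 64 reactions are counted, the median sizes are 13.8 kcal/mol for the shift of a reaction energy and 0.3 kcal/mol for the change of a difference; in eight pairs out of ten the change stays at 0.7 kcal/mol or less; of 65 pairs with a lower member in electronic energy, that member is still the lower in free energy in 63, the other one in none, and the call is too close in 2; the pairs counted for the class include this pair. If a further pair from the class is to be judged, estimate the difference in free energy by the one in electronic energy; eight times out of ten the two lie within 0.7 kcal/mol; of the 65 ranked pairs the ranking survives in 63; single reaction energies are shifted at least twice as much, 13.8 kcal/mol against 0.3 kcal/mol in the median; the accuracy of the harmonic treatment is not what these counts test. This pair's own difference changes by 0.5 kcal/mol between the two settings, within the rule's 0.7 kcal/mol; the 3,5-difluorophenyl member stays the lower member, in electronic energy and in free energy.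

How often such an estimate holds was counted on some computed cases of the class; for further cases it may hold less often.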